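On seeing the two structures, the forecaster thought of a four-membered ring closing from two double bonds. Drawn out, the step is `C[C:1](O)=[O:4].C/[CH:8]=[CH:7]\O>>C[C:1]1(O)[O:4][CH:7](O)[CH:8]1C`. C1-C8 forms and O4-C7 forms, and the product `C[CH:8]1[CH:7](O)[O:4][C:1]1(C)O` is a ring of four atoms with one oxygen in it. For the names used below, partner A is `C/[CH:8]=[CH:7]\O`, which bears C7 and C8, and partner B is `C[C:1](=[O:4])O`, which bears C1 and O4.

Which contact would count for the geometry? The forecaster reasoned that the hydroxyl group on C7 would push electron density onto C8. It reasoned that C1 would be the electrophilic end of the acid. The forecaster pictured C8 reaching toward C1, while C7 should take on positive character and O4 negative character. The carbon-carbon distance was therefore expected to be the tighter of the two at the saddle point, and the oxygen contact was expected to be the more stretched one.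

Where on the way from reactants to product should the saddle point sit? The forecaster argued that the small ring of the product would make the reaction not strongly downhill. It mistakenly reasoned that this should speak against a very late geometry, when by Hammond's postulate it speaks against a very early one; it also reasoned that the electronically disfavoured closure should speak against a very early geometry. Its guess was a central transition state.

How high should the barrier be? The forecaster judged that a closure of this kind, with no catalyst, would be costly, and it expected a figure in keeping with that view.

Now the geometry as optimised. At the saddle point the reacting atoms form a ring of four atoms, and the structure carries a single imaginary frequency of 925i cm-1. The carbon-carbon contact comes out as C1-C8 measuring 1.88 Å at the transition state. The forecast of 1.90 Å for C1-C8 was 0.02 Å too long, which counts as a hit. At the far end of the path the calculation has C1-C8 measuring 1.56 Å at the product end of the path.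

The oxygen contact is the next distance to ask about. The same structure has O4-C7 measuring 2.12 Å at the transition state. On this distance, the forecast of 2.20 Å for O4-C7 was 0.08 Å too long, which counts as a hit. In the finished ring the calculation finds O4-C7 measuring 1.43 Å at the product end of the path.

How far have the bonds come? A word on the measures: bond orders are Wiberg bond orders in the IAO basis and charges are IAO charges. By these measures C1-C8 stands at 56% of its change in bond order at the transition state, and O4-C7 stands at 25% of its change in bond order. Across the pair, the two forming bonds have made 40% of their change in bond order on average. As to the place of the saddle point on the path, the blind forecast that the transition state would be central holds: this is a central transition state.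

What has happened to the charge between the two molecules? In the computed structure partner A has given up 0.32 e of charge at the transition state. On the atoms, C7 goes from C7 with a charge of 0.05 e at the reactant end of the path to C7 with a charge of 0.27 e at the transition state. For the oxygen the two values are O4 with a charge of -0.45 e at the reactant end of the path and O4 with a charge of -0.67 e at the transition state.

What remains is the energy. The convention comes before the numbers: what follows is electronic energy at B3LYP-D3(BJ)/def2-SVP in the gas phase wherever nothing else is named, with each barrier counted from the complex of the two partners. Between the two ends the calculation gives a reaction energy of 14.5 kcal/mol in electronic energy between the minima at the two ends of the path at B3LYP-D3(BJ)/def2-SVP in the gas phase. Single points on the same geometries yield a 59.7 kcal/mol barrier in electronic energy above the complex of the two partners at M06-2X/def2-TZVP//B3LYP-D3(BJ)/def2-SVP in the gas phase, and a further functional yields a 58.7 kcal/mol barrier in electronic energy above the complex of the two partners at ωB97M-V/def2-TZVP//B3LYP-D3(BJ)/def2-SVP in the gas phase. On the surface where the geometries were optimised, the climb to the four-membered saddle point is a 61.0 kcal/mol barrier in electronic energy above the complex of the two partners at B3LYP-D3(BJ)/def2-SVP in the gas phase. The blind forecast of 38.0 kcal/mol for the barrier in electronic energy above the complex of the two partners at B3LYP-D3(BJ)/def2-SVP in the gas phase was 23.0 kcal/mol too low.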